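`COC(=O)[C:4]1=[C:3](c2ccc(C#N)cc2)[N:7](C)[C:6](=[O:10])[C:2]1=[O:5]`

The starting material is a five-membered ring with four carbons and one nitrogen. N7 carries a methyl group. Next to it stands C6, a carbonyl carbon with O10 on it, and next to that stands C2, a second carbonyl carbon with O5 on it. So two carbonyl groups sit on adjacent ring atoms, and C6 is the one joined to the nitrogen. Going on round the ring, C4 carries the ester group, C3 carries the aryl ring with the cyano group, and a double bond joins C4 to C3. C3 is bonded to N7, which completes the ring.

The change as drawn is `COC(=O)[C:4]1=[C:3](c2ccc(C#N)cc2)[N:7](C)[C:6](=[O:10])[C:2]1=[O:5]>>COC(=O)[C:4](/[C:3](c1ccc(C#N)cc1)=[N:7]/C)=[C:2]=[O:5].[C-:6]#[O+:10]`. The step drawn here, read from left to right, is a loss of carbon monoxide from a pyrrole-2,3-dione to an imidoylketene. Two bonds break, N7-C6 and C6-C2, and both of them end at C6. In the reactant C6 has three neighbours: N7, C2 and O10. In the drawn product it has O10 alone. The ring is gone and one molecule has become two. In the open chain, N7-C3 rises to a double bond, C4-C3 drops to a single bond, and C2-C4 rises to a double bond; in the carbon monoxide, C6-O10 rises to a triple bond. C2 keeps O5, C4 keeps the ester group, and N7 keeps its methyl group. A chemist planning this step wants a height for the climb and a place for its top.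

What follows is electronic energy at B3LYP-D3(BJ)/def2-SVP in the gas phase wherever nothing else is named, with each barrier counted from the minimum at the reactant end of the path. Throughout, bond orders are Wiberg bond orders in the IAO basis.

Watch C6 and its two bonds, N7-C6 and C6-C2. 24% into the stretch of the path in which the bonds change, the electronic energy at B3LYP-D3(BJ)/def2-SVP in the gas phase stands at 30.0 kcal/mol above the minimum at the reactant end of the path; N7-C6 is 1.67 Å long (bond order 0.76), C6-C2 is 1.89 Å long (0.64). How high does the path go? The climb comes out as a barrier in electronic energy above the minimum at the reactant end of the path at B3LYP-D3(BJ)/def2-SVP in the gas phase that comes to 44.8 kcal/mol. Beside it stands a barrier in electronic energy above the minimum at the reactant end of the path at ωB97M-V/def2-TZVP//B3LYP-D3(BJ)/def2-SVP in the gas phase that comes to 41.8 kcal/mol. Where does the transition state lie? The transition state lies at 54% of the stretch of the path in which the bonds change, and judged by how far the bond changes have come, the transition state is late. Along the path the bonds change in one stage.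

What do N7-C6 and C6-C2 look like past the transition state? 98% into the stretch of the path in which the bonds change, the electronic energy at B3LYP-D3(BJ)/def2-SVP in the gas phase stands at 39.8 kcal/mol above the minimum at the reactant end of the path; N7-C6 is 2.53 Å long (bond order 0.10), C6-C2 is 2.81 Å long (0.03). The point at 98% of that stretch is not the path's end: its energy stands 4.8 kcal/mol above the minimum at the product end of the path. For the whole step the calculation gives a 35.0 kcal/mol reaction energy in electronic energy between the minima at the two ends of the path at B3LYP-D3(BJ)/def2-SVP in the gas phase. With the geometries unchanged, a better level, ωB97M-V/def2-TZVP, gives this step a reaction energy of +25.3 kcal/mol.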